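One step to read, as drawn: `O=[C:9]1[CH2:2][C@:6](C2CC2)(C(F)(F)F)[O:3]1>>O=[C:9]=[O:3].FC(F)(F)[C:6](C1CC1)=[CH2:2]`. The step drawn here, read from left to right, is a loss of carbon dioxide from a beta-lactone ([2+2] cycloreversion to an alkene).

Start with what stands on the reacting atoms. C6 carries a trifluoromethyl group and a cyclopropyl group, and its other two bonds go to C2 and to the ring oxygen O3. These are four different substituents, and the drawing marks C6 as a stereocentre. Next to it, C2 is a methylene group: two hydrogens, and no further substituent. C9 is the carbonyl carbon, with an exocyclic oxygen on a double bond and single bonds to C2 and O3. O3 is the ester oxygen, bridging C9 and C6.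

The lactone ring has four atoms. Walking round it from the carbonyl carbon gives C9, C2, C6, O3, and then back to C9. Every one of these four ring bonds is on the list of changes. C2-C9 breaks and C6-O3 breaks, and these two bonds share no atom. C2-C6 rises to a double bond. O3-C9 rises to a double bond. The exocyclic oxygen on C9 keeps its bond to carbon, and the trifluoromethyl and cyclopropyl groups stay on C6, with the cyclopropyl ring intact on both sides of the arrow.

The right side has two molecules. One is `O=[C:9]=[O:3]`, where C9 bears O3 and the former carbonyl oxygen, each on a double bond. The other is the alkene `[CH2:2]=[C:6](C1CC1)C(F)(F)F`, where C6 bears its two groups and a double bond to the methylene end C2, and is no longer a stereocentre.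

In this class one molecule passes through the saddle point; level, geometries and harmonic frequencies: B3LYP-D3(BJ)/def2-SVP, gas phase; both barriers count from the reactant at its lowest located minimum. The energy that vibrations keep at absolute zero, the zero-point energy, differs between starting point and saddle point: that difference is added. This reaction's barrier: 37.8 kcal/mol in electronic energy, 35.4 kcal/mol with zero-point energy; the correction is -2.4 kcal/mol. 170 reactions of the class are counted: their median correction is -2.4 kcal/mol, and four of five run from -2.8 kcal/mol to -2.0 kcal/mol. A margin of 0.4 kcal/mol around the electronic barrier less 2.4 kcal/mol took in at least four in five of these reactions: keep it for a further reaction. Here: 37.8 kcal/mol less 2.4 kcal/mol leaves 35.4 kcal/mol, against 35.4 kcal/mol computed: 0.0 kcal/mol apart, inside the margin.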